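`C/[CH:9]=[CH:5]/[CH2:4][SiH2:3]c1ccc(C(F)(F)F)cc1`

The silicon atom Si3 carries two hydrogens and a phenyl ring with a trifluoromethyl group para to it, and it is bonded to the methylene carbon C4. C4 is joined to C5, and C5 is double-bonded to C9, which bears a methyl group and one hydrogen. The step as drawn is `C/[CH:9]=[CH:5]/[CH2:4][SiH2:3]c1ccc(C(F)(F)F)cc1>>C[C@H:9]([CH:5]=[CH2:4])[SiH2:3]c1ccc(C(F)(F)F)cc1`.

The step drawn here, read from left to right, is a 1,3-silyl shift of an allylsilane.

Which bonds have to change? In the product Si3 sits on C9, so the Si3-C9 bond forms and the Si3-C4 bond breaks. In the same step C4-C5 rises to a double bond and C5-C9 drops to a single bond.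

How many stages does the path have? The path has a single stage.

How far does silicon stand from each of its two carbons at the saddle point? The optimised structure has 2.29 Å for Si3-C9 and 2.33 Å for Si3-C4 at the transition state. The end points of these two bonds are Si3-C4 measuring 1.90 Å at the reactant end of the path and Si3-C9 measuring 1.91 Å at the product end of the path.

How far has each bond come in its bonding? Bond orders are Wiberg bond orders in the IAO basis and charges are IAO charges, at B3LYP-D3(BJ)/def2-SVP. Si3-C9 has made 31% of its change in bond order at the transition state, and Si3-C4 has made 72% of its change in bond order. Si3-C4 is further along than Si3-C9 at the transition state.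

What of the two carbon-carbon bonds in the chain? The saddle point carries a C4-C5 bond order of 1.28 at the transition state and a C5-C9 bond order of 1.29.

Where does the saddle point lie between reactant and product? On average the two forming and breaking bonds stand at 52% of their change in bond order, and this is a central transition state.

What happens to the charge on the atoms that silicon leaves and reaches? The carbon that receives silicon has -0.14 e on C9 at the reactant end of the path and -0.26 e on C9 at the transition state. The carbon that silicon leaves has -0.51 e on C4 at the reactant end of the path and -0.47 e on C4 at the transition state. Silicon itself carries 0.78 e on Si3 at the reactant end of the path and 0.86 e on Si3 at the transition state.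

How high is the barrier? Energies are given in free energy (low modes after Grimme, 1 M) at ωB97M-V/def2-TZVP//B3LYP-D3(BJ)/def2-SVP in the gas phase, unless something else is named, and a barrier is counted from the minimum at the reactant end of the path. The calculation puts the step at a barrier of 45.9 kcal/mol in free energy (low modes after Grimme, 1 M) above the minimum at the reactant end of the path at ωB97M-V/def2-TZVP//B3LYP-D3(BJ)/def2-SVP in the gas phase.

Where does the step end? For the allylic product the calculation gives a reaction energy in free energy (low modes after Grimme, 1 M) between the minima at the two ends of the path at ωB97M-V/def2-TZVP//B3LYP-D3(BJ)/def2-SVP in the gas phase that comes to 3.9 kcal/mol.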